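The forecaster could see the two drawn reactants, the product, the list of bonds that change, the level of theory and the medium; it could see no energy, no length and no bond order from the calculation. What the drawings show is this: partner A is `[CH2:5]=[CH:1][C:2](=[CH2:6])CC`, which bears C1, C2, C5 and C6, and partner B is `[CH2:3]=[C:8](Br)C=O`, which bears C3 and C8. In partner A an ethyl group stands on C2, and C5 and C6 are the two methylene ends of the four-carbon chain C5, C1, C2, C6. In partner B the carbon C8 bears a bromine atom and an aldehyde group, while C3 is a methylene end. C5-C3 forms and C6-C8 forms, so a ring of six carbon atoms closes in the product. In the drawn structures C1-C2 rises to a double bond, and C5-C1, C2-C6 and C3-C8 each drop to a single bond.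

The forecaster reasoned that the ethyl group would push electron density toward the ends of partner A and make it the giving side. It thought that the aldehyde group and the bromine would pull density out of partner B and make it the receiving side. For the lengths, the forecaster argued that C5-C3 joins two open methylene carbons and should carry the stronger overlap, so that this contact should be the tighter one at the saddle point. The contact C6-C8 was expected to stay much longer, since the forecaster pictured a polarized electron distribution and a C8 that carries two further groups. The barrier should come out on the low side for this class of reaction, the forecaster reasoned, since the groups on both partners and the dispersion term would help, while the bromine and the ethyl group would add a small cost. The forecaster concluded that the transition state would be early, since both new contacts should still be distant from their final lengths.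

The geometry comes before the energy. At the optimised saddle point the reacting atoms form a ring of six atoms, endo and with the aldehyde carbonyl group s-cis to the C3-C8 double bond, and it has C5-C3 at 2.00 Å at the transition state. The forecast of 2.15 Å for C5-C3 is 0.15 Å longer than the calculated value and counts as a hit. The second contact appears as C6-C8 at 2.67 Å. For this bond, the forecast of 2.60 Å for C6-C8 is 0.07 Å shorter than the calculated value and counts as a hit. The final values give the scale: the path ends with C5-C3 at 1.54 Å at the product end of the path and C6-C8 at 1.52 Å.

An energy needs a convention: barriers are counted from the separated molecules; unless something else is named they are given in electronic energy, in the gas phase, at B3LYP-D3(BJ)/def2-TZVP//B3LYP-D3(BJ)/def2-SVP. The height of the saddle point depends on the method chosen, and the barrier in electronic energy above the separated molecules in the gas phase, always with the saddle point and the minima on both sides as optimised at B3LYP-D3(BJ)/def2-SVP, comes to 6.4 kcal/mol at B3LYP-D3(BJ)/def2-SVP, 16.3 kcal/mol at B3LYP/6-31G(d), 14.4 kcal/mol at ωB97M-V/def2-TZVP, 14.5 kcal/mol at ωB97X-D/def2-TZVP and 10.6 kcal/mol at B3LYP-D3(BJ)/def2-TZVP. On the height at that last method, the blind forecast of 15.5 kcal/mol for the barrier in electronic energy above the separated molecules at B3LYP-D3(BJ)/def2-TZVP//B3LYP-D3(BJ)/def2-SVP in the gas phase lies 4.9 kcal/mol over the calculated value.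

How far the bonds have come is a question of bond orders; charges are IAO charges and bond orders are Wiberg bond orders in the IAO basis, at B3LYP-D3(BJ)/def2-SVP. In these terms C5-C3 has made 50% of its change in bond order at the transition state, and C6-C8 has made 17% of its change in bond order. Over both, the two forming bonds have made 33% of their change in bond order on average. As to the place of the saddle point along the path, the blind forecast that the transition state would be early holds: this is an early transition state.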